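`CC[N:2]=[N+:1]=[N-:6].C1COC(C[C:8]#[CH:4])O1`

Start with the ring of five atoms in which the bonds change: N2, N1, N6, C8 and C4. Three of them are nitrogens from one molecule and two are carbons from the other. You will want to see how that ring comes about, so take the structures in turn and write them down as you go: `CC[N:2]=[N+:1]=[N-:6].C1COC(C[C:8]#[CH:4])O1>>CC[n:2]1[n:1][n:6][c:8](CC2OCCO2)[cH:4]1`.

As drawn, from left to right, this step is a 1,3-dipolar cycloaddition of an azide to an alkyne.

In the azide, an ethyl group stands on N2, and the chain runs on through N1, which carries the formal positive charge, to N6, which carries the formal negative charge. In the other molecule, C4 is the terminal carbon of the triple bond and carries a hydrogen. C8 is its partner in that triple bond, and it carries a methylene group. That methylene group leads on to a five-membered ring with two oxygens, and this ring stands as drawn on both sides of the arrow.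

Now compare the two sides, and you can read off what must happen. N2-C4 forms, and N6-C8 forms. That gives you two new bonds and one new ring, with the ethyl group on N2 and the side chain on C8. What is still open? How the energy runs along the way, and in what order the new bonds grow.

Fix your terms before you walk the path. The level is B3LYP-D3(BJ)/def2-SVP in the gas phase and the energies are given in electronic energy, unless something else is named; a barrier is counted from the complex of the two partners. Bond orders are Wiberg bond orders in the IAO basis.

Keep your eye on two pairs of atoms, N2 with C4 and N6 with C8. 4% into the stretch of the path in which the bonds change, the electronic energy at B3LYP-D3(BJ)/def2-SVP in the gas phase stands at 13.3 kcal/mol above the complex of the two partners; N2-C4 is 2.43 Å long (bond order 0.09), N6-C8 is 2.51 Å long (0.08).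

Where does the transition state lie? The transition state comes at 29% of the stretch of the path in which the bonds change.

How high is that saddle point? The calculation finds a barrier above the complex of the two partners, in electronic energy at B3LYP-D3(BJ)/def2-SVP in the gas phase that comes to 18.4 kcal/mol. Right beside it comes a barrier above the complex of the two partners, in electronic energy at ωB97M-V/def2-TZVP//B3LYP-D3(BJ)/def2-SVP in the gas phase that comes to 22.6 kcal/mol.

Which of the two new bonds has come further at the saddle point? At the transition state, N2-C4 and N6-C8 are about equally far along.

And how far along their way are they, taken as a pair? Early or late is judged here by the bond orders: on average the two forming bonds have come 21% of their way at the transition state (early under 40%, late over 60%), which makes it early; the place on the way, in per cent of the stretch, is a second measure.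

Now take the whole stretch. Do N2-C4 and N6-C8 change together, or one after the other? Along the path N2-C4 and N6-C8 change together. N2-C4 reaches half of its change at 53% of the stretch of the path in which the bonds change, and N6-C8 reaches half of its change at 55% of that stretch. The path runs in one stage.

Look once more at N2 with C4 and N6 with C8. 99% into the stretch of the path in which the bonds change, the electronic energy at B3LYP-D3(BJ)/def2-SVP in the gas phase stands at 54.1 kcal/mol below the complex of the two partners; N2-C4 is 1.42 Å long (bond order 1.20), N6-C8 is 1.40 Å long (1.27). The point at 99% of that stretch is not the path's end: its energy stands 19.0 kcal/mol above the minimum at the product end of the path. For the whole step, the calculation gives a reaction energy of -73.1 kcal/mol between the minima at the two ends of the path, in electronic energy at B3LYP-D3(BJ)/def2-SVP in the gas phase.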